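Of the bonds to be made and broken in `CC(C)C[C:4]1=[CH:5][CH:10]=[CH:2][CH2:3][S:1](=O)(=O)[CH2:7]1>>CC(C)C[C:4](/[CH:5]=[CH:10]\[CH:2]=[CH2:3])=[CH2:7].O=[S:1]=O`, C3-S1 and C7-S1 are the two that break, and no new link between atoms forms.

The step drawn here, read from left to right, is a cheletropic loss of sulfur dioxide from a 2,7-dihydrothiepine 1,1-dioxide to a hexa-1,3,5-triene whose middle double bond is cis along the chain.

What does the reactant hold at these atoms? Its seven-membered ring runs S1, C3, C2, C10, C5, C4, C7. S1 carries two oxygens, each by a double bond, and has the methylene carbons C3 and C7 as its ring neighbours. The ring holds two carbon-carbon double bonds, C5-C4 and C2-C10, joined by the single bond C10-C5. C2, C10 and C5 each bear one hydrogen, and C4 bears an isobutyl group.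

What is new in the products? S1 leaves with its two oxygens as sulfur dioxide, and the ring is gone. C3-C2, C10-C5 and C4-C7 each rise to a double bond, while C2-C10 and C5-C4 each drop to a single bond. C3 and C7 are now methylene ends of an open carbon chain.

The geometries come from B3LYP-D3(BJ)/def2-SVP; the barriers, electronic energies in the gas phase, count from the reactant at its lowest located minimum. The barrier of this step: 19.5 kcal/mol at B3LYP/def2-SVP; 21.0 kcal/mol at B3LYP-D3(BJ)/def2-SVP; the move, +1.5 kcal/mol. For that change the class's median is +1.6 kcal/mol over 109 steps computed alike; eight of ten lie between +0.8 kcal/mol and +1.8 kcal/mol; this step lies inside that span. What carries over to a next step computed alike is the barrier at B3LYP/def2-SVP plus the class's median, with an allowance of 0.8 kcal/mol, as an estimate of the barrier at B3LYP-D3(BJ)/def2-SVP: in the class itself that held for eight of ten or more of the steps. Left as it stands, this step's 19.5 kcal/mol at B3LYP/def2-SVP lies 1.5 kcal/mol from its barrier at B3LYP-D3(BJ)/def2-SVP; with the median added the sum reads 21.1 kcal/mol and misses by 0.1 kcal/mol: within the allowance. This step is itself among the 109 steps counted. With the geometries unchanged, a better level, ωB97M-V/def2-TZVP, gives this step a barrier of 38.0 kcal/mol.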